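Five reacting atoms make the ring at the saddle point of this step: `N#Cc1cccc([C:2]#[N+:4][O-:7])c1.CCO[C:9]#[CH:3]>>CCO[c:9]1[o:7][n:4][c:2](-c2cccc(C#N)c2)[cH:3]1`. I walk round it: C2, N4, O7, C9, C3. C2, N4 and O7 are a chain of three atoms. N4 carries the formal plus charge and O7 the formal minus charge. C9 and C3 are the two ends of the triple bond. C9 carries the ethoxy group and C3 carries a hydrogen. C2 carries the benzene ring, and the cyano group on that benzene ring stands unchanged on both sides. Two bonds form: C2-C3 and O7-C9. I commit to that.

The step drawn here, read from left to right, is a 1,3-dipolar cycloaddition of a nitrile oxide to an alkyne.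

Now the levels. The saddle point and the minima on both sides are optimised at B3LYP-D3(BJ)/def2-SVP. Every other level is a single point on those structures. I have three questions. How high is the barrier at the geometry's own level? What do the other two levels give? By how much does each of them differ from the geometry's own level?

What follows is electronic energy at B3LYP-D3(BJ)/def2-SVP in the gas phase, with each barrier counted from the separated molecules, wherever nothing else is named. I start at home: the calculation gives a barrier that comes to 6.7 kcal/mol in electronic energy above the separated molecules at B3LYP-D3(BJ)/def2-SVP in the gas phase. I go on through the names, B3LYP/6-31G(d) next, then PBE0-D3(BJ)/def2-SVP. The second level brings a barrier that comes to 10.5 kcal/mol in electronic energy above the separated molecules at B3LYP/6-31G(d)//B3LYP-D3(BJ)/def2-SVP in the gas phase. The third brings a barrier that comes to 7.3 kcal/mol in electronic energy above the separated molecules at PBE0-D3(BJ)/def2-SVP//B3LYP-D3(BJ)/def2-SVP in the gas phase.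

Now the two ends of the step. The drawn product has a ring of five atoms, with the ethoxy group on C9 and the benzene ring on C2. Between the two sides I find a -91.8 kcal/mol reaction energy in electronic energy between the separate, relaxed molecules of the two sides at B3LYP-D3(BJ)/def2-SVP in the gas phase. The same pair of sides carries a -90.3 kcal/mol reaction energy in electronic energy between the separate, relaxed molecules of the two sides at B3LYP/6-31G(d)//B3LYP-D3(BJ)/def2-SVP in the gas phase. The third level brings a -99.6 kcal/mol reaction energy in electronic energy between the separate, relaxed molecules of the two sides at PBE0-D3(BJ)/def2-SVP//B3LYP-D3(BJ)/def2-SVP in the gas phase.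

That leaves my last question, and I take the barriers in the same order of levels. From B3LYP-D3(BJ)/def2-SVP to B3LYP/6-31G(d)//B3LYP-D3(BJ)/def2-SVP the barrier, counted from the separated molecules, rises by 3.8 kcal/mol; both barriers are in electronic energy in the gas phase. From B3LYP-D3(BJ)/def2-SVP to PBE0-D3(BJ)/def2-SVP//B3LYP-D3(BJ)/def2-SVP the barrier, counted from the separated molecules, moves by 0.6 kcal/mol: the two values count as about the same; both barriers are in electronic energy in the gas phase.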